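`C[C-:2](C)[NH+:1]=[CH2:4].[CH4:3]`

C2 carries two methyl groups and a formal minus charge and is bonded to N1, which carries one hydrogen and a formal plus charge and is double-bonded to C4, a methylene end: `C[C-:2](C)[NH+:1]=[CH2:4].[CH4:3]>>C[CH:2](C)[NH:1][CH2:4][CH3:3]`. This step is classed by the bonds that change in it: a carbon-carbon bond forms, a carbon-hydrogen bond forms, a carbon-hydrogen bond breaks and a carbon-nitrogen double bond becomes a single bond; the other members are steps that start from two molecules, taken from a public data set and computed anew, that share this pattern. For the class it counts which bonds change and which of them share an atom, nothing else in the molecules; no member has more than 9 non-hydrogen atoms.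

Note to self, the players: `[CH2:4]=[NH+:1][C-:2](C)C` has as its reacting core an open chain of three heavy atoms, C2, N1 and C4, with the charges on its two neighbouring atoms C2 and N1. The other molecule, `[CH4:3]`, is plain methane: its carbon is C3, and one of its four hydrogens is named H3. The methane has to be split across the two carbon ends of the chain, H3 going to one end and C3 to the other. C3-H3 breaks and C2-H3 forms. In the same step C4-C3 forms and C4-N1 drops to a single bond. At the saddle point the reacting atoms form a ring of five atoms: C2, N1, C4, C3 and H3. The product, `[CH3:3][CH2:4][NH:1][CH:2](C)C`, is a neutral secondary amine with both formal charges gone: C2 now bears the former H3 beside its two methyl groups, which makes an isopropyl group on N1, and C4 now bears C3 as a new methyl group, which makes an ethyl group on N1.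

Barriers from the separated molecules, in electronic energy, in the gas phase, on geometries optimised at B3LYP-D3(BJ)/def2-SVP. 40.1 kcal/mol at M06-2X/def2-TZVP, 38.5 kcal/mol at ωB97M-V/def2-TZVP: this step's barrier moves by -1.6 kcal/mol between the two. That move has a median of -1.4 kcal/mol in its class (54 steps computed alike) and runs from -2.1 kcal/mol to -0.5 kcal/mol in eight of ten: this step lies inside that span. Add the class's median to a barrier at M06-2X/def2-TZVP: in eight of ten or more of these steps the sum lay within 0.9 kcal/mol of the barrier at ωB97M-V/def2-TZVP; on a next step of the class allow for as much. With nothing added this step's barriers at M06-2X/def2-TZVP and at ωB97M-V/def2-TZVP lie 1.6 kcal/mol apart; adding the median gives 38.7 kcal/mol and leaves 0.2 kcal/mol: within the allowance. This step is one of the 54 steps counted.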